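`Cc1ccc[n:1]c1.Clc1ccc([C:6](=[O:4])[O:2][OH:8])cc1`

The bonds to be made are N1-O8 and H8-O4, the bonds to be broken O8-H8 and O8-O2, in this reaction: `Cc1ccc[n:1]c1.Clc1ccc([C:6](=[O:4])[O:2][OH:8])cc1>>Cc1ccc[n+:1]([O-:8])c1.Clc1ccc([C:6]([OH:4])=[O:2])cc1`. As drawn, from left to right, this step is an oxidation of a pyridine at nitrogen to its N-oxide by a peracid.

What stands at the nitrogen on the left? The pyridine `Cc1ccc[n:1]c1` has a six-membered ring with N1 as its one nitrogen atom. N1 has two ring carbons as neighbours, no hydrogen and no formal charge. A methyl group stands on a ring carbon meta to N1.

Where does the oxygen come from? The peracid `[O:4]=[C:6]([O:2][OH:8])c1ccc(Cl)cc1` holds a chain of atoms that runs from C6 through O2 and O8 to H8. C6 bears O4 by a double bond, O2 by a single bond, and a benzene ring, and a chlorine atom stands para to C6 on that ring. O8 is bonded to O2 and H8 alone.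

What happens to O8 and H8? O8 leaves O2 and passes to N1. In the same step H8 leaves O8 and passes to O4.

What do the products look like? The N-oxide `Cc1ccc[n+:1]([O-:8])c1` has a formal plus charge on N1 and a formal minus charge on O8, and O8 is bonded to N1 alone. The other product, `[O:2]=[C:6]([OH:4])c1ccc(Cl)cc1`, is a carboxylic acid. At C6 the two oxygens have changed roles: C6-O4 drops to a single bond, with the former H8 now on O4, and O2-C6 rises to a double bond.

The level is B3LYP-D3(BJ)/def2-SVP throughout, and the kind of energy is electronic; the zero of every barrier is the separated molecules; no structure was relaxed in a solvent model: each such model acts on the gas-phase geometries as they are. This step has a barrier of 4.3 kcal/mol in a conductor-like polarizable continuum model of acetonitrile and one of 5.2 kcal/mol in the SMD (solvation model based on density) continuum model of acetonitrile: a change of +0.9 kcal/mol. With 55 steps of this class counted, this change of model moves the barrier by +1.4 kcal/mol in the median; +0.9 kcal/mol to +1.7 kcal/mol covers eight of ten steps; this step is one of the counted; it lies at the lower edge of that span. If a further step of this class is in question, its barrier in the conductor-like model of acetonitrile plus 1.4 kcal/mol stands for the one in the SMD model of acetonitrile; the margin that goes with the estimate is 0.5 kcal/mol, the farthest that the span runs from its median; the margin tells how well the one model's barrier can stand in for the other's, nothing on either model's accuracy. This step's barrier by the rule is 4.3 kcal/mol plus 1.4 kcal/mol, which is 5.7 kcal/mol; computed in the SMD model of acetonitrile, the barrier is 5.2 kcal/mol, and that leaves 0.5 kcal/mol, inside the margin; the barrier in the conductor-like model of acetonitrile, left as it is, lies 0.9 kcal/mol from the value computed in the SMD model of acetonitrile.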